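Question: how high is the barrier of this step, given that one saddle point can be quoted as several different numbers?

The ring in which the bonds change holds six atoms, and their labels stand in the reaction as drawn: `CC[C:8]([CH:2]=[CH2:3])=[CH2:6].CC/[CH:1]=[N:9]/C>>CC[C:8]1=[CH:2][CH2:3][N:9](C)[C@@H:1](CC)[CH2:6]1`. Going round it, one meets C1, N9, C3, C2, C8 and C6. As drawn, from left to right, this step is a hetero-Diels-Alder reaction of a diene with a heterodienophile. The new bonds are C6-C1 and C3-N9, and both form in this step. C8-C2 rises to a double bond, while C1-N9, C2-C3 and C6-C8 each drop to a single bond. In the product, C1 carries an ethyl group, N9 a methyl group and C8 the ethyl group of the starting diene. The transition state is endo.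

Three questions are open. How high does the saddle point stand above the two separated molecules? What happens to that figure as each further kind of energy is taken up? Where does the step end?

Here the level is ωB97M-V/def2-TZVP//B3LYP-D3(BJ)/def2-SVP in the gas phase, energies are told in electronic energy and a barrier is measured from the separated molecules, save where something else is named. The reference value for this comparison is a 26.8 kcal/mol barrier at ωB97M-V/def2-TZVP//B3LYP-D3(BJ)/def2-SVP in the gas phase, in electronic energy, above the separated molecules.

The next kind of energy brings in the zero-point term, and the saddle point then stands at a 28.6 kcal/mol barrier at ωB97M-V/def2-TZVP//B3LYP-D3(BJ)/def2-SVP in the gas phase, in electronic energy with zero-point energy, above the separated molecules. Going from electronic energy to electronic energy with zero-point energy at B3LYP-D3(BJ)/def2-SVP in the gas phase raises the barrier, counted from the separated molecules, by 1.8 kcal/mol.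

The enthalpy of activation is the difference in enthalpy between the saddle point and the separated molecules, so it carries the vibrational and thermal terms along with the electronic energy. For this step the calculation arrives at a 27.7 kcal/mol barrier at ωB97M-V/def2-TZVP//B3LYP-D3(BJ)/def2-SVP in the gas phase, in enthalpy, above the separated molecules. Going from electronic energy to enthalpy at B3LYP-D3(BJ)/def2-SVP in the gas phase moves the barrier, counted from the separated molecules, by 0.9 kcal/mol: the two values count as about the same.

What does free energy make of the same saddle point? With the harmonic treatment, the answer is a 41.6 kcal/mol barrier at ωB97M-V/def2-TZVP//B3LYP-D3(BJ)/def2-SVP in the gas phase, in free energy (harmonic, 1 atm), above the separated molecules. Treating the low modes after Grimme gives a 42.3 kcal/mol barrier at ωB97M-V/def2-TZVP//B3LYP-D3(BJ)/def2-SVP in the gas phase, in free energy (low modes after Grimme, 1 atm), above the separated molecules.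

The standard state is the remaining choice. On the concentration scale, the harmonic treatment yields a 39.7 kcal/mol barrier at ωB97M-V/def2-TZVP//B3LYP-D3(BJ)/def2-SVP in the gas phase, in free energy (harmonic, 1 M), above the separated molecules. The low-mode treatment on that scale yields a 40.4 kcal/mol barrier at ωB97M-V/def2-TZVP//B3LYP-D3(BJ)/def2-SVP in the gas phase, in free energy (low modes after Grimme, 1 M), above the separated molecules.

Where does the step lead? The step has a -27.7 kcal/mol reaction energy at ωB97M-V/def2-TZVP//B3LYP-D3(BJ)/def2-SVP in the gas phase, in electronic energy, between the minima at the two ends of the path. The path shows a -28.3 kcal/mol reaction energy at B3LYP-D3(BJ)/def2-SVP in the gas phase, in electronic energy, between the minima at the two ends of the path.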